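The reaction as drawn is `c1cc([C:4]([CH:1]=[C:6]=[O:8])=[O:9])co1.CS(=O)(=O)/[N:3]=[CH:7]/C>>CS(=O)(=O)[N:3]1[C:6](=[O:8])[CH:1]=[C:4](c2ccoc2)[O:9][C@H:7]1C`. Start with the groups around the reacting atoms. C4 is a ketone carbon: it carries the furan ring on one side, its oxygen O9 through a double bond, and C1 on the other side. C1 bears one hydrogen and is double-bonded to C6, and C6 is double-bonded to O8, so C1, C6 and O8 make up a ketene unit attached directly to the ketone. The partner is an imine. Its carbon C7 carries a methyl group and a hydrogen, and its nitrogen N3 carries the methanesulfonyl group.

Now pair up the ends. In the product C6 is bonded to N3 and O9 is bonded to C7, so two bonds form, C6-N3 and O9-C7. The double bonds then have to be rearranged, and the easiest way to see this is to walk along the chain from O9 to C6. O9-C4 drops to a single bond, C4-C1 rises to a double bond, and C1-C6 drops to a single bond. On the imine side, C7-N3 drops to a single bond. O8 stays double-bonded to C6 as drawn, and C6 ends up as a carbonyl carbon on N3.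

The product as drawn holds a six-membered ring with one oxygen and one nitrogen in it. The furan ring now hangs on a ring carbon, and the methanesulfonyl group stays on its nitrogen. C7 becomes a stereocentre, with four different groups on it: methyl, hydrogen, O9 and N3.

Each number in a solvent rests on single points at the gas-phase geometries, in electronic energy at B3LYP-D3(BJ)/def2-SVP, and is set against the gas phase; the barrier is counted from the complex of the two partners; up to 0.5 kcal/mol counts as about the same. The calculation gives this step a barrier of 9.7 kcal/mol in the gas phase. Acetonitrile lowers the barrier by 0.8 kcal/mol in the conductor-like model and lowers it by 1.7 kcal/mol in SMD. Toluene lowers the barrier by 0.3 kcal/mol in the conductor-like model and lowers it by 1.3 kcal/mol in SMD: the first counts as about the same as in the gas phase. In the conductor-like model the barrier comes out about the same in acetonitrile and in toluene: 0.5 kcal/mol apart. By charge is meant the IAO charge. The labelled atoms are the carbons C1, C4, C6 and C7, the imine nitrogen N3 and the oxygens O8 and O9: C6-N3 and O9-C7 form, C4-C1 rises to a double bond, and O9-C4, C1-C6 and C7-N3 each drop to a single bond. The labelled atoms bear about as much charge, whatever its sign, at the transition state as at the reactant end of the path. In every 100 steps computed alike whose labelled atoms bear about as much charge, signs aside, at the transition state, acetonitrile in the conductor-like model lowers the barrier in 46, raises it in 18 and leaves it about the same in 36: this step belongs to the 46 with the lower barrier; in SMD acetonitrile lowers this step's barrier.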